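Two bonds have to be made in `[CH:5]#[N+:4][NH-:6].COC[C:9]#[N:1]>>COC[c:9]1[nH:6][n:4][cH:5][n:1]1`: C5-N1 and N6-C9. As drawn, C5-N4 and N1-C9 are triple bonds on the left, and on the right both stand inside a ring of five atoms, where N6 carries its hydrogen and C9 carries the methoxymethyl group. As drawn, from left to right, this step is a 1,3-dipolar cycloaddition of a nitrile imine to a nitrile. So what is open? How high is the barrier of this step, and what exactly do you mean when you say "the barrier"? One saddle point carries several correct numbers, and you will meet them one at a time.

Settle the ground first: barriers are counted from the separated molecules; unless something else is named they are given in electronic energy, in the gas phase, at ωB97M-V/def2-TZVP//B3LYP-D3(BJ)/def2-SVP. On that footing the calculation gives a barrier of 7.1 kcal/mol in electronic energy above the separated molecules at ωB97M-V/def2-TZVP//B3LYP-D3(BJ)/def2-SVP in the gas phase. What happens once the vibrations enter the count? Next comes a barrier of 8.5 kcal/mol in electronic energy with zero-point energy above the separated molecules at ωB97M-V/def2-TZVP//B3LYP-D3(BJ)/def2-SVP in the gas phase. Then you reach a barrier of 7.8 kcal/mol in enthalpy above the separated molecules at ωB97M-V/def2-TZVP//B3LYP-D3(BJ)/def2-SVP in the gas phase. And the free energy? With every vibration harmonic, you have a barrier of 19.8 kcal/mol in free energy (harmonic, 1 atm) above the separated molecules at ωB97M-V/def2-TZVP//B3LYP-D3(BJ)/def2-SVP in the gas phase. The treatment of low modes after Grimme places each vibration's entropy between that of a harmonic oscillator and that of a free rotor, the softer the vibration, the closer to the rotor, while zero-point energy and enthalpy stay harmonic. That treatment yields a barrier of 20.2 kcal/mol in free energy (low modes after Grimme, 1 atm) above the separated molecules at ωB97M-V/def2-TZVP//B3LYP-D3(BJ)/def2-SVP in the gas phase. Now change the standard state. The harmonic treatment then yields a barrier of 17.9 kcal/mol in free energy (harmonic, 1 M) above the separated molecules at ωB97M-V/def2-TZVP//B3LYP-D3(BJ)/def2-SVP in the gas phase. The treatment of low modes gives a barrier of 18.3 kcal/mol in free energy (low modes after Grimme, 1 M) above the separated molecules at ωB97M-V/def2-TZVP//B3LYP-D3(BJ)/def2-SVP in the gas phase.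

From where do you count? The two partners can meet and form a complex, and that complex is a zero of its own. The same saddle point then carries a barrier of 12.9 kcal/mol in electronic energy above the complex of the two partners at ωB97M-V/def2-TZVP//B3LYP-D3(BJ)/def2-SVP in the gas phase. Its free-energy count shows a barrier of 16.6 kcal/mol in free energy (harmonic, 1 M) above the complex of the two partners at ωB97M-V/def2-TZVP//B3LYP-D3(BJ)/def2-SVP in the gas phase. How far apart do the two zeros lie? Counted from the complex of the two partners the barrier in electronic energy at B3LYP-D3(BJ)/def2-SVP in the gas phase is 6.9 kcal/mol higher than counted from the separated molecules. Keep basis-set superposition in mind: with a double-zeta basis, partners that sit close use each other's basis functions, so the complex and the saddle point both come out a few kcal/mol too low relative to the separated molecules.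

Where does the step lead? The step shows a -77.5 kcal/mol reaction energy in electronic energy between the minima at the two ends of the path at B3LYP-D3(BJ)/def2-SVP in the gas phase. The calculation finds a -80.2 kcal/mol reaction energy in electronic energy between the minima at the two ends of the path at ωB97M-V/def2-TZVP//B3LYP-D3(BJ)/def2-SVP in the gas phase.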